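Do the two hydrogens in this step travel as a pair, or does one run ahead of the other? Look at what you are given: `c1coc([C:7]2=[CH:13][CH2:4][CH2:10][CH:5]=[CH:12]2)c1.O=C1OC(=O)[CH:8]=[CH:11]1>>c1coc(-[c:7]2[cH:12][cH:5][cH:10][cH:4][cH:13]2)c1.O=C1OC(=O)[CH2:8][CH2:11]1`. As drawn, from left to right, this step is a transfer of two hydrogens from a dihydroarene to an alkene, drawn as one step. Partner A is `[CH:5]1=[CH:12][C:7](c2ccco2)=[CH:13][CH2:4][CH2:10]1`, which bears H10, C4, C5, H4, C7, C10, C12 and C13, and partner B is `O=C1[CH:11]=[CH:8]C(=O)O1`, which bears C8 and C11.

Start with the drawing. Partner A is a six-membered ring carrying a furan ring, with two carbon-carbon double bonds in it. Partner B is a five-membered ring with two carbonyl groups. Which bonds have to change? You can read that off the labels. H4 sits on C4 and H10 sits on C10, the two neighbouring saturated carbons of the ring. H4-C4 and C10-H10 break; H4-C11 and H10-C8 form. C11-C8 drops to a single bond, and the ring of partner A ends as a benzene ring that still bears the furan. The furan ring stands on C7. C4 is bonded to C13, a neighbour of C7, and C10 is bonded to C5. Does that difference show at the saddle point?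

What does the transition state look like? The calculation finds a single imaginary frequency of 1290i cm-1. Its four bonds stand at 1.35 Å for H4-C11 and 1.75 Å for H10-C8 and 1.39 Å for H4-C4 and 1.19 Å for C10-H10 at the transition state. Which motion is that mode? Of the stretching of the four forming and breaking bonds in the imaginary mode, H4-C4 makes up 49%, and of the stretching of the four forming and breaking bonds in the imaginary mode, H4-C11 makes up 45%.

A word on terms: by bond order is meant the Wiberg bond order in the IAO basis, by charge the IAO charge, at B3LYP-D3(BJ)/def2-SVP. How far has each bond come? H4-C4 has made 53% of its change in bond order at the transition state, and H4-C11 has made 50% of its change in bond order. For H10, C10-H10 has made 24% of its change in bond order, and H10-C8 has made 20% of its change in bond order. Back to the pair of hydrogens: along the path H4-C4 changes before C10-H10, and along the path H4-C11 changes before H10-C8. On the H10 side, along the path C10-H10 and H10-C8 change together.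

Where does the saddle point lie between reactant and product? The four forming and breaking bonds have made 37% of their change in bond order on average at the transition state, and the saddle point is early. The path has a single stage. Which partner gives electrons on the way there? Partner A has given up 0.32 e of charge at the transition state, and partner B has taken up 0.32 e of charge at the transition state.

Energies come next: what follows is free energy (low modes after Grimme, 1 atm) at ωB97M-V/def2-TZVP on geometries from B3LYP-D3(BJ)/def2-SVP in the gas phase wherever nothing else is named, with each barrier counted from the complex of the two partners. Bending each partner into shape has its price, and the electronic distortion energy of partner A at B3LYP-D3(BJ)/def2-SVP in the gas phase, 31.2 kcal/mol, is larger than that of partner B, 11.2 kcal/mol. How high is the barrier? The calculation gives a 32.9 kcal/mol barrier in free energy (low modes after Grimme, 1 atm) above the complex of the two partners at ωB97M-V/def2-TZVP//B3LYP-D3(BJ)/def2-SVP in the gas phase. And where does the step end? It ends at a reaction energy of -39.1 kcal/mol in free energy (low modes after Grimme, 1 atm) between the minima at the two ends of the path at ωB97M-V/def2-TZVP//B3LYP-D3(BJ)/def2-SVP in the gas phase.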